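A: In `c1cc([C:3]([O:4][CH2:5][CH:1]=[CH2:9])=[S:8])ccn1>>c1cc([C:3](=[O:4])[S:8][CH2:9][CH:1]=[CH2:5])ccn1`, C3 carries a pyridine ring, bound through the ring carbon opposite the nitrogen. C3 also holds S8 and O4, and O4 bears the allyl chain of C5, C1 and C9.

B: Which bonds have to change?

A: S8-C9 forms and O4-C5 breaks. C3-O4 rises to a double bond, and S8-C3 drops to a single bond. C5-C1 rises to a double bond, and C1-C9 drops to a single bond. At the saddle point the six reacting atoms form a chair ring.

A: The step drawn here, read from left to right, is a concerted [3,3] rearrangement of an O-allylic thiono compound to the S-allylic thiolo compound.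

B: How high is the barrier of this step? Which number do we call the barrier? What happens to it when the kind of energy, the level or the medium changes?

A: Unless something else is named, an energy here is an electronic energy at ωB97M-V/def2-TZVP on geometries from B3LYP-D3(BJ)/def2-SVP in the gas phase, and a barrier is counted from the reactant at its lowest located minimum. The calculation places the step at a 32.2 kcal/mol barrier in electronic energy above the reactant at its lowest located minimum at ωB97M-V/def2-TZVP//B3LYP-D3(BJ)/def2-SVP in the gas phase.

B: And with zero-point energy?

A: That gives a 30.9 kcal/mol barrier in electronic energy with zero-point energy above the reactant at its lowest located minimum at ωB97M-V/def2-TZVP//B3LYP-D3(BJ)/def2-SVP in the gas phase. The enthalpy comes next, with a 30.5 kcal/mol barrier in enthalpy above the reactant at its lowest located minimum at ωB97M-V/def2-TZVP//B3LYP-D3(BJ)/def2-SVP in the gas phase.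

B: What exactly is the free energy of activation?

A: It is the cost of reaching the saddle point from the reactant, with thermal motion included, at a fixed temperature and standard state. The harmonic treatment gives a 31.7 kcal/mol barrier in free energy (harmonic, 1 atm) above the reactant at its lowest located minimum at ωB97M-V/def2-TZVP//B3LYP-D3(BJ)/def2-SVP in the gas phase.

B: And the low modes?

A: Grimme's treatment gives a 31.5 kcal/mol barrier in free energy (low modes after Grimme, 1 atm) above the reactant at its lowest located minimum at ωB97M-V/def2-TZVP//B3LYP-D3(BJ)/def2-SVP in the gas phase.

B: Now the standard state.

A: The harmonic treatment gives a 31.7 kcal/mol barrier in free energy (harmonic, 1 M) above the reactant at its lowest located minimum at ωB97M-V/def2-TZVP//B3LYP-D3(BJ)/def2-SVP in the gas phase. Grimme's treatment gives a 31.5 kcal/mol barrier in free energy (low modes after Grimme, 1 M) above the reactant at its lowest located minimum at ωB97M-V/def2-TZVP//B3LYP-D3(BJ)/def2-SVP in the gas phase.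

B: Now keep the geometries and vary the level.

A: On the geometries optimised at B3LYP-D3(BJ)/def2-SVP, the saddle point's and those of the minima on both sides, the barrier in electronic energy above the reactant at its lowest located minimum in the gas phase comes to 28.0 kcal/mol at B3LYP-D3(BJ)/def2-SVP, 26.2 kcal/mol at B3LYP-D3(BJ)/def2-TZVP, 32.6 kcal/mol at ωB97X-D/def2-TZVP and 32.2 kcal/mol at ωB97M-V/def2-TZVP.

B: Measured against the level of the geometries?

A: Going from B3LYP-D3(BJ)/def2-SVP to B3LYP-D3(BJ)/def2-TZVP//B3LYP-D3(BJ)/def2-SVP, in electronic energy in the gas phase, lowers the barrier, counted from the reactant at its lowest located minimum, by 1.8 kcal/mol. Going from B3LYP-D3(BJ)/def2-SVP to ωB97X-D/def2-TZVP//B3LYP-D3(BJ)/def2-SVP, in electronic energy in the gas phase, raises the barrier, counted from the reactant at its lowest located minimum, by 4.6 kcal/mol.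

B: What do the continuum models do?

A: Going from the gas phase to a conductor-like polarizable continuum model of acetonitrile at B3LYP-D3(BJ)/def2-SVP, in electronic energy, lowers the barrier, counted from the reactant at its lowest located minimum, by 2.7 kcal/mol. Going from the gas phase to the SMD (solvation model based on density) continuum model of acetonitrile at B3LYP-D3(BJ)/def2-SVP, in electronic energy, lowers the barrier, counted from the reactant at its lowest located minimum, by 2.7 kcal/mol.

B: And the other medium?

A: Going from the gas phase to a conductor-like polarizable continuum model of toluene at B3LYP-D3(BJ)/def2-SVP, in electronic energy, lowers the barrier, counted from the reactant at its lowest located minimum, by 1.4 kcal/mol. Going from the gas phase to the SMD (solvation model based on density) continuum model of toluene at B3LYP-D3(BJ)/def2-SVP, in electronic energy, lowers the barrier, counted from the reactant at its lowest located minimum, by 1.3 kcal/mol.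

B: Where does the step lead?

A: The step has a reaction energy in electronic energy between the minima at the two ends of the path at B3LYP-D3(BJ)/def2-SVP in the gas phase that comes to -14.3 kcal/mol. The step also has a reaction energy in electronic energy between the minima at the two ends of the path at ωB97M-V/def2-TZVP//B3LYP-D3(BJ)/def2-SVP in the gas phase that comes to -15.8 kcal/mol.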